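Start with what sits on the reacting atoms, as drawn: `N#CC[N:3]=[N+:5]=[N-:8].CCO[C:2]#[CH:6]>>CCO[c:2]1[n:3](CC#N)[n:5][n:8][cH:6]1`. The step drawn here, read from left to right, is a 1,3-dipolar cycloaddition of an azide to an alkyne.

The azide `N#CC[N:3]=[N+:5]=[N-:8]` is a chain of three nitrogens: N3, N5 and N8. N3 carries the only substituent, a cyanomethyl group, which is a methylene carbon with a cyano group on it. N5, in the middle of the chain, bears the formal plus charge. N8, the free end, bears the formal minus charge and has no substituent. The alkyne `[CH:6]#[C:2]OCC` has its triple bond between C2 and C6. C2 carries an ethoxy group, so an oxygen stands directly on a reacting carbon. C6 is the terminal carbon and carries one hydrogen. The cyano group is joined to N3 through the methylene carbon, and its triple bond is drawn the same on both sides of the reaction. The ethyl part of the ethoxy group is also drawn unchanged.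

Two bonds form, N3-C2 and N8-C6, and each joins an end of the azide chain to an end of the alkyne. Nothing is drawn as breaking. Each of N3-N5, N5-N8 and C2-C6 drops in bond order, and all three remain bonds in the product. At the saddle point the reacting atoms C2, N3, N5, N8 and C6 form a ring of five atoms.

What is new in the product `CCO[c:2]1[cH:6][n:8][n:5][n:3]1CC#N` is a five-membered ring of three nitrogens and two carbons, with the formal charges of the azide gone. C2 bears the ethoxy group and is bonded to N3, which bears the cyanomethyl group, so the two substituents stand on neighbouring ring atoms. C6 bears its hydrogen and is bonded to N8.

B3LYP-D3(BJ)/def2-SVP for energies, geometries and harmonic frequencies alike, ideal gases at 298.15 K and 1 atm each; in this class two molecules meet at the saddle point, and barriers count from the separated molecules. From electronic to Gibbs free energy a barrier adds three changes: zero-point energy, thermal enthalpy, and entropy times minus the temperature. In electronic energy 11.5 kcal/mol, in free energy 23.8 kcal/mol: this reaction's correction comes to +12.3 kcal/mol. The entropy term alone comes to +12.1 kcal/mol: at the saddle point two molecules move as one unit, and free motion has turned into vibration. In the 132 reactions counted for this class the median correction is +12.4 kcal/mol, four in five from +11.5 kcal/mol to +14.1 kcal/mol; here it lies inside that range. A margin of 1.7 kcal/mol around the electronic barrier plus 12.4 kcal/mol took in at least four in five of these reactions: keep it for a further reaction. 11.5 kcal/mol plus 12.4 kcal/mol makes 23.9 kcal/mol; computed: 23.8 kcal/mol; the gap, 0.1 kcal/mol, lies inside the margin.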